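`[cH:11]1[cH:5][n:6][n:10][cH:9][n:7]1.CC(=O)[C:3](C)=[CH2:8]`

Start with what the drawing holds. The ring `[cH:11]1[cH:5][n:6][n:10][cH:9][n:7]1` is a six-membered triazine with three nitrogens. It reacts across C5 and C9 with an alkene that has a methylene end, C8, and an inner carbon, C3. Two bonds form: C5-C8 and C9-C3. C3 carries a methyl group in both partners, and its second group is the one that varies: acetyl in `[CH2:8]=[C:3](C)C(C)=O`, hydroxymethyl in `[CH2:8]=[C:3](C)CO`. The change therefore sits on an atom that gains a bond. In the acetyl member a carbonyl carbon is bonded directly to C3, while the hydroxymethyl member has a saturated carbon between C3 and the oxygen.

What can be said about the barrier before any energy is known? From the structures one would expect the ring to supply a low-lying empty orbital and the alkene its filled pi orbital. The forecaster reasoned that the acetyl carbonyl would pull density out of the alkene and weaken that match. It pictured the hydroxymethyl group as close to an alkyl group, with the pull of the oxygen attenuated. It also thought that the hydroxyl hydrogen might reach toward a ring nitrogen and ease the transition state. The forecaster expected the hydroxymethyl member to have the lower barrier. It also guessed a figure for the gap between the two.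

What follows is electronic energy at ωB97M-V/def2-TZVP on geometries from B3LYP-D3(BJ)/def2-SVP in the gas phase wherever nothing else is named, with each barrier counted from the separated molecules. The blind forecast that the hydroxymethyl member would have the lower barrier holds: the barrier in electronic energy above the separated molecules at ωB97M-V/def2-TZVP//B3LYP-D3(BJ)/def2-SVP in the gas phase for the hydroxymethyl member, 17.7 kcal/mol, is lower than that for the acetyl member, 19.3 kcal/mol. On the width of that gap, the blind forecast of 3.0 kcal/mol for the gap by which the hydroxymethyl member would lie below the other, both barriers taken in electronic energy above the separated molecules at ωB97M-V/def2-TZVP//B3LYP-D3(BJ)/def2-SVP in the gas phase, came out 1.4 kcal/mol too large, which counts as a hit. A sceptic still wants the difference stated once, from member to member. The barrier in electronic energy above the separated molecules at ωB97M-V/def2-TZVP//B3LYP-D3(BJ)/def2-SVP in the gas phase of the hydroxymethyl member lies 1.6 kcal/mol below that of the acetyl member.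

That leaves the transition states themselves, and terms have to be fixed before reading them. Charges are IAO charges and bond orders are Wiberg bond orders in the IAO basis, at B3LYP-D3(BJ)/def2-SVP. The varied group stands on C3. What charge does C3 carry at the saddle point? The charge on C3 at the transition state of the hydroxymethyl member, 0.03 e, is more positive than that at the transition state of the acetyl member, -0.01 e.

Next come the two forming bonds, C5-C8 and C9-C3: how evenly does the bonding change across them? The synchronicity at the transition state of the acetyl member, 0.84, is smaller than that at the transition state of the hydroxymethyl member, 0.92. Where on the path does the saddle point stand? The transition state is central in both members. And what of C5, C9 and C8, and of the share of the bond change already made? The two members are about the same in the mean share of their change in bond order that the two forming bonds have made, the charge on C5, the charge on C9 and the charge on C8, all at the transition state.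

Where does the step end? The drawn products `CC(=O)[C@@:3]1(C)[CH2:8][C@@H:5]2[CH:11]=[N:7][C@H:9]1[N:10]=[N:6]2` and `C[C@:3]1(CO)[CH2:8][C@@H:5]2[CH:11]=[N:7][C@H:9]1[N:10]=[N:6]2` both hold N6-N10 and C11-N7 as double bonds, with C3 now a quaternary ring carbon. What is the energy of that end point against the start? The reaction energy in electronic energy between the separate, relaxed molecules of the two sides at ωB97M-V/def2-TZVP//B3LYP-D3(BJ)/def2-SVP in the gas phase for the acetyl member, -16.3 kcal/mol, is higher than that for the hydroxymethyl member, -19.6 kcal/mol.

One question remains: how far does the gap between the barriers hang on the method? The barrier in electronic energy above the separated molecules at B3LYP-D3(BJ)/def2-SVP in the gas phase for the hydroxymethyl member, 11.8 kcal/mol, is lower than that for the acetyl member, 15.3 kcal/mol.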